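`[CH:6]#[N+:1][S-:3].CO/[CH:2]=[CH:8]/C=O`

Two bonds have to be made here, C6-C2 and S3-C8, and I start from the drawing: `[CH:6]#[N+:1][S-:3].CO/[CH:2]=[CH:8]/C=O>>CO[C@H:2]1[CH:6]=[N:1][S:3][C@@H:8]1C=O`. No bond is drawn as broken. As drawn, C6-N1 goes from triple to double, and C2-C8 drops to a single bond. The step drawn here, read from left to right, is a 1,3-dipolar cycloaddition of a nitrile sulfide to an alkene.

I take the partners one at a time. In `[CH:6]#[N+:1][S-:3]`, C6 carries one hydrogen and is triple-bonded to N1. N1 carries the positive charge, and S3, bonded to N1, carries the negative charge. So the chain C6, N1, S3 has two ends, C6 and S3. In `CO/[CH:2]=[CH:8]/C=O`, C2 carries the methoxy group, C8 carries the carbonyl group, and the double bond joins the two. The labels pair C2 with C6 and C8 with S3. I walk round the new ring in `CO[C@H:2]1[CH:6]=[N:1][S:3][C@@H:8]1C=O`: C2, C6, N1, S3, C8, back to C2. That settles the connectivity. N1 and S3 carry no formal charge in the drawn product. C6 keeps its hydrogen, and C2 and C8 keep the methoxy and carbonyl groups.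

I fix my terms before any number. What follows is electronic energy at B3LYP-D3(BJ)/def2-SVP in the gas phase wherever nothing else is named, with each barrier counted from the complex of the two partners. By bond order is meant the Wiberg bond order in the IAO basis.

Now I follow the path. How long are C6-C2 and S3-C8 near the start of the stretch? 4% into the stretch of the path in which the bonds change, the electronic energy at B3LYP-D3(BJ)/def2-SVP in the gas phase stands at 10.3 kcal/mol above the complex of the two partners; C6-C2 is 2.49 Å long (bond order 0.08), S3-C8 is 2.99 Å long (0.05).

I move on to the top of the climb. Where does the transition state lie? The transition state lies at 30% of the stretch of the path in which the bonds change. Judged by how far the bond changes have come, the transition state is early. How high does it stand? It comes out with a barrier in electronic energy above the complex of the two partners at B3LYP-D3(BJ)/def2-SVP in the gas phase that comes to 15.7 kcal/mol. Alongside stands a barrier in electronic energy above the complex of the two partners at ωB97M-V/def2-TZVP//B3LYP-D3(BJ)/def2-SVP in the gas phase that comes to 18.1 kcal/mol. The path has a single stage.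

I stay with C6-C2 and S3-C8. How long are they towards the close of the stretch? 98% into the stretch of the path in which the bonds change, the electronic energy at B3LYP-D3(BJ)/def2-SVP in the gas phase stands at 16.1 kcal/mol below the complex of the two partners; C6-C2 is 1.53 Å long (bond order 0.96), S3-C8 is 2.07 Å long (0.83). At 98% of that stretch the path is not yet at its end: the energy there lies 8.0 kcal/mol above the minimum at the product end of the path. The calculation gives a reaction energy of -24.1 kcal/mol in electronic energy between the minima at the two ends of the path at B3LYP-D3(BJ)/def2-SVP in the gas phase. On the same geometries the more reliable ωB97M-V/def2-TZVP gives this step a reaction energy of -35.3 kcal/mol.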